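`[H]/N=[CH:1]/[CH:5]=O.C[CH:8]=[CH2:7]`

C8-C5 forms, C7-C1 forms and C5-C1 breaks in this step: `[H]/N=[CH:1]/[CH:5]=O.C[CH:8]=[CH2:7]>>[H]/N=[CH:1]/[CH2:7][C@@H:8](C)[CH:5]=O`. The bonds that change in this step: two carbon-carbon bonds form, a carbon-carbon bond breaks and a carbon-carbon double bond becomes a single bond; the members of its class, steps that start from two molecules, drawn from a public data set and recomputed here, share this pattern. Membership goes by the changing bonds and by which of them share an atom, not by what else the molecules bear; the largest member has 10 non-hydrogen atoms.

One molecule is `[H]/N=[CH:1]/[CH:5]=O`, a chain of two carbons. C1 is an imine carbon, bearing one hydrogen and a double bond to a nitrogen that carries its own hydrogen. C5 is an aldehyde carbon, bearing one hydrogen and a double bond to oxygen. The single bond joining these two carbons is C5-C1, which breaks. The other molecule is propene, `C[CH:8]=[CH2:7]`. C7 is its terminal methylene carbon, and C8 bears one hydrogen and the methyl group. The double bond between them is C8-C7, which drops to a single bond. C8-C5 forms, joining the aldehyde carbon to the carbon with the methyl group. C7-C1 forms, joining the imine carbon to the methylene end. At the saddle point the reacting atoms C1, C5, C8 and C7 make a ring of four atoms. The product `[H]/N=[CH:1]/[CH2:7][C@@H:8](C)[CH:5]=O` is an open chain with C1 bearing C7 where it bore C5, and C5 bearing C8 where it bore C1. C7 is now a methylene group between C1 and C8, and C8 is a stereocentre, drawn in one configuration.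

In this class two molecules meet at the saddle point; its barriers here are measured from the separated molecules, at B3LYP-D3(BJ)/def2-SVP, on that level's own geometries and harmonic frequencies, each gas ideal at 1 atm, 298.15 K. The Gibbs free energy of activation is the electronic barrier plus the changes in zero-point energy and thermal enthalpy, plus the entropy term, which is minus the temperature times the change in entropy. +12.9 kcal/mol: that is the correction of this step, whose barrier is 57.1 kcal/mol in electronic energy and 70.0 kcal/mol in free energy. By itself the entropy term is +12.8 kcal/mol: two molecules that moved freely are one unit at the saddle point, and that motion is now vibration. Counted over 186 of the class's steps, the correction has a median of +13.8 kcal/mol; the middle four fifths reach from +12.2 kcal/mol to +15.2 kcal/mol; the step told here lies inside that range. With 13.8 kcal/mol added, the electronic barrier met the barrier in free energy within 1.6 kcal/mol in at least four of five counted steps; the same serves for a further step of the class. On this step the rule predicts 70.9 kcal/mol, the calculation finds 70.0 kcal/mol, 0.9 kcal/mol away, inside the margin.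

How often such an estimate holds was counted on some computed cases of the class; for further cases it may hold less often.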